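The forecaster saw the two drawn structures, the list of bonds that change, the level and the medium; it saw no energy, no distance and no bond order. The reactant is `N/C=C(\N)CC=C=O`, with labels `N/[CH:1]=[C:3](/C[CH:9]=[C:7]=[O:4])[NH2:2]`. It is an open chain. At one end stands a carbon-carbon double bond, C3-C1, in which each carbon bears an amino group; the nitrogen on C3 is N2. At the other end stands a cumulated unit of C9, C7 and O4. A methylene group links C3 to C9. In the product, `N[C@H:1]1[C:7]([O-:4])=[CH:9]C[C:3]1=[NH2+:2]`, C1 is joined to C7, so a ring of five atoms closes. In the drawing C3-C1 drops to a single bond, C3-N2 rises to a double bond with a positive formal charge on N2, C7-O4 drops to a single bond, and O4 carries a negative formal charge.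

From these structures the forecaster reasoned that C1 should act as a strong carbon nucleophile, pushed by the lone pair on N2 and, it mistakenly thought, by C1's own amino group, which in fact pushes π density towards C3. It thought that C7 should be the electrophilic site, since O4 would pull density out of the cumulated unit. The forecaster judged that the tether would let C1 reach C7 through the five-membered ring with ease. Such a pairing was expected to react readily, and the forecaster argued that tying both partners into one chain would prepare the approach. Against this, the forecaster reasoned that the gas phase would penalise the separation of charge in the product. On balance it expected a moderate climb. The forecaster pictured a saddle point with the new bond partly made and the shift of charge already in progress, and it concluded that this point should lie in the middle region of the path.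

The calculation can now be set beside this. On the course of the reaction, the path has a single stage. The saddle point has a single imaginary frequency of 287i cm-1. The geometry there shows a C1-C7 distance of 2.01 Å at the transition state; the closed ring shows a C1-C7 distance of 1.62 Å at the product end of the path. For the electronic description, by bond order is meant the Wiberg bond order in the IAO basis, by charge the IAO charge, at B3LYP-D3(BJ)/def2-SVP. The calculation gives a bond order of 0.40 for C1-C7 at the transition state, and C1-C7 stands at 49% of its change in bond order. Within the former enediamine unit it gives a bond order of 1.36 for C3-N2 and a bond order of 1.33 for C3-C1. In the cumulated unit it gives a bond order of 1.76 for C7-O4 and a bond order of 1.58 for C9-C7. The charges of the two carbons that join are, for the open chain, C1 with a charge of -0.16 e at the reactant end of the path and C7 with a charge of 0.43 e. The saddle point has C1 with a charge of -0.12 e at the transition state and C7 with a charge of 0.33 e.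

The question of height remains. As to convention, barriers are counted from the minimum at the reactant end of the path; unless something else is named they are given in electronic energy, in the gas phase, at ωB97M-V/def2-TZVP//B3LYP-D3(BJ)/def2-SVP. The calculation gives an 11.8 kcal/mol barrier in electronic energy above the minimum at the reactant end of the path at ωB97M-V/def2-TZVP//B3LYP-D3(BJ)/def2-SVP in the gas phase. For the whole step it gives a reaction energy of 7.8 kcal/mol in electronic energy between the minima at the two ends of the path at ωB97M-V/def2-TZVP//B3LYP-D3(BJ)/def2-SVP in the gas phase.

The verdicts can be taken item by item. On the barrier: the blind forecast of 12.0 kcal/mol for the barrier in electronic energy above the minimum at the reactant end of the path at ωB97M-V/def2-TZVP//B3LYP-D3(BJ)/def2-SVP in the gas phase came out 0.2 kcal/mol too high, which counts as a hit. On the new bond: the blind forecast of 2.05 Å for C1-C7 at the transition state came out 0.04 Å too long, which counts as a hit. On the place of the saddle point along the path: the blind forecast that the transition state would be central holds: the saddle point is central.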